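`C[C:2](C)([C:4]#[CH:8])[O:1][S@@:6](=O)C(F)(F)F>>C[C:2](C)=[C:4]=[CH:8][S@:6](=O)(C(F)(F)F)=[O:1]`

`C[C:2](C)([C:4]#[CH:8])[O:1][S@:6](=O)C1CC1>>C[C:2](C)=[C:4]=[CH:8][S@@:6](=O)(C1CC1)=[O:1]`

The two reactions drawn here belong to one class: read from left to right, each is a [2,3] rearrangement of a propargyl sulfinate to an allenyl sulfone.

The trifluoromethyl member and the cyclopropyl member share everything that reacts. Each starts from a carbon, C2, that carries two methyl groups, the oxygen O1 and an alkyne, whose inner carbon is C4 and whose end carbon, C8, still has its hydrogen. O1 is joined to the sulfur S6, which also holds a second oxygen through a double bond. In both reactions the new bond C8-S6 forms and C2-O1 breaks, so the sulfur ends up on the end carbon of the old alkyne and O1 stays on sulfur alone. C4-C2 rises to a double bond, O1-S6 rises to a double bond, and C8-C4, drawn triple in the reactant, is drawn double in the product. At the transition state the reacting atoms form a ring of five atoms. The one group that differs stands on S6: the trifluoromethyl member has a trifluoromethyl group there, the cyclopropyl member a cyclopropyl group. It sits directly on an atom that gains a bond. Each product is an allene, with C2, C4 and C8 in a row joined by two double bonds, the methyl groups on C2, and on C8 a hydrogen and a sulfone sulfur bearing two oxygens and the group.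

The energies at both levels rest on the geometries optimised at B3LYP-D3(BJ)/def2-SVP; both members' barriers are counted from the reactant at its lowest located minimum; the barriers are given in electronic energy, in the gas phase; at 1.0 kcal/mol or less a gap counts as too close to call.

At B3LYP/def2-SVP, the trifluoromethyl member has a barrier of 30.5 kcal/mol and the cyclopropyl member one of 32.6 kcal/mol; between the two lies a gap of 2.1 kcal/mol, the trifluoromethyl member being the lower.

At B3LYP-D3(BJ)/def2-SVP the calculation gives 29.1 kcal/mol for the trifluoromethyl member and 31.4 kcal/mol for the cyclopropyl member: the two lie 2.3 kcal/mol apart, and the trifluoromethyl member has the lower barrier.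

Going from B3LYP/def2-SVP to B3LYP-D3(BJ)/def2-SVP, the barrier of the trifluoromethyl member moves by -1.4 kcal/mol, that of the cyclopropyl member by -1.2 kcal/mol; the cyclopropyl member's barrier less the trifluoromethyl member's makes a gap of +2.1 kcal/mol before the change and of +2.3 kcal/mol after, a move of 0.2 kcal/mol.

Over 39 counted pairs, made of 33 reactions of this class, by size, the median move is 2.5 kcal/mol for a barrier and 0.2 kcal/mol for a gap, and eight gaps of ten move by 0.7 kcal/mol or less; among the 13 pairs with a called gap at B3LYP/def2-SVP the order is the same at B3LYP-D3(BJ)/def2-SVP for 11, the other way round for none and too close to call for 2; this pair is one of those counted.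

For a further pair of this class, take the gap at B3LYP/def2-SVP as the estimate of the gap at B3LYP-D3(BJ)/def2-SVP, usually to within 0.7 kcal/mol; a single barrier is another matter: its median move, 2.5 kcal/mol, is at least twice the gap's, 0.2 kcal/mol; the 0.7 kcal/mol comes from the spread of the gaps' moves and says nothing of the error of either level.

For this pair the gap's move is 0.2 kcal/mol: within the 0.7 kcal/mol that covers eight cases of ten; the order of the two holds, with the trifluoromethyl member the lower at B3LYP/def2-SVP as at B3LYP-D3(BJ)/def2-SVP.

How often such an estimate holds was counted on some computed cases of the class; for further cases it may hold less often.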